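The groups at the reacting atoms stand in the drawing: `CC[C:1]#[N+:5][N-:8]C.CC[C:3](C)=[CH2:9]>>CC[C:1]1=[N:5][N:8](C)[C@:3](C)(CC)[CH2:9]1`. As drawn, from left to right, this step is a 1,3-dipolar cycloaddition of a nitrile imine to an alkene.

On the left, one molecule has the chain C1, N5, N8, with an ethyl group on C1 and a methyl group on N8. C1 is triply bonded to N5; N5 carries a formal positive charge and N8 a formal negative charge. The other molecule is an alkene whose double bond C9-C3 joins a methylene end, C9, to C3, which bears one methyl group and one ethyl group. On the right stands a single molecule without formal charges, built on a ring of five atoms: C1, N5, N8, C3 and C9, in that order. Two bonds are new there, C1-C9 and N8-C3. None of the drawn bonds breaks. C9-C3 drops to a single bond, and C1-N5, triple on the left, is double in the ring. N8 now has three single bonds: to N5, to its methyl group and to C3. C3 has four different neighbours, namely N8, C9, a methyl group and an ethyl group, and the product is drawn with one defined configuration at that centre.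

By reaction energy is meant the difference between the separate, relaxed molecules of the two sides; both levels are run on one set of geometries, from B3LYP-D3(BJ)/def2-SVP; the comparison is of electronic energies in the gas phase. The reaction energy of this step is -56.0 kcal/mol at B3LYP/def2-SVP, -65.4 kcal/mol at B3LYP-D3(BJ)/def2-SVP; the shift is -9.4 kcal/mol. For this class (323 counted steps), shifts run from -9.2 kcal/mol to -5.6 kcal/mol in eight cases of ten, with a median of -7.1 kcal/mol; among those counted, this step lies under that span. On a further step of the class, the class's rule gives its reaction energy at B3LYP-D3(BJ)/def2-SVP as the one at B3LYP/def2-SVP less 7.1 kcal/mol, give or take 2.1 kcal/mol (how far the span above reaches from its median); the margin tells how well the one level can stand in for the other in this class, not how accurate either is. This step by the rule: -56.0 kcal/mol less 7.1 kcal/mol comes to -63.1 kcal/mol; at B3LYP-D3(BJ)/def2-SVP the calculation gives -65.4 kcal/mol, 2.3 kcal/mol away, outside the margin.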